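`C[C:3](=O)[O:1]/[CH:4]=[N:6]/CC#N`

An acetyl group sits on O1 and a cyanomethyl group on N6, and C4, bearing one hydrogen, links O1 to N6 in the step drawn as `C[C:3](=O)[O:1]/[CH:4]=[N:6]/CC#N>>C[C:3](=O)[N:6](CC#N)[CH:4]=[O:1]`. The step drawn here, read from left to right, is a Mumm rearrangement. The reactant is an acyclic molecule in which the acetyl carbon C3 carries a methyl group and a carbonyl oxygen besides O1, and C4 is double-bonded to N6. The product, also acyclic, is an imide: N6 carries three carbon substituents, namely the acetyl group through C3, a formyl group through C4, and the cyanomethyl group. C3 passes from O1 to N6: N6-C3 is the new bond, and O1-C3 breaks. C4-O1 rises to a double bond, and O1 becomes the formyl oxygen. C4-N6 drops to a single bond. Reaction energies are differences between the reactant and the product, each at its lowest located minimum; only the level of the energy changes: the geometries are those of B3LYP-D3(BJ)/def2-SVP; the comparison is of electronic energies in the gas phase. From B3LYP-D3(BJ)/def2-SVP to B3LYP-D3(BJ)/def2-TZVP this step's reaction energy goes from -18.0 kcal/mol to -15.8 kcal/mol: the reaction energy shifts by +2.2 kcal/mol. Among the 147 steps counted for this class, shifts run from +1.2 kcal/mol to +2.8 kcal/mol in eight cases of ten, with a median of +2.1 kcal/mol; among those counted, this step lies inside that span. For a further step in this class, the class's rule gives its reaction energy at B3LYP-D3(BJ)/def2-TZVP as the one at B3LYP-D3(BJ)/def2-SVP plus 2.1 kcal/mol, give or take 0.9 kcal/mol (how far the span above reaches from its median); that margin is on the change of level alone. Applied to this step, the rule turns -18.0 kcal/mol into -15.9 kcal/mol (plus 2.1 kcal/mol), against -15.8 kcal/mol at B3LYP-D3(BJ)/def2-TZVP; 0.1 kcal/mol apart, inside the margin.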